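Which bonds have to be made and broken, by atom label, in the step `COC(=O)[N-:9]/[N+:5](C)=[N:6]/C.CC(=O)O[CH:3]=[CH2:8]>>COC(=O)[N:9]1[N:5](C)[N:6](C)[CH2:8][C@@H:3]1OC(C)=O`? The step drawn here, read from left to right, is a 1,3-dipolar cycloaddition of an azimine to an alkene. Two bonds form, N6-C8 and N9-C3. N6-N5 drops to a single bond, and C8-C3 drops to a single bond. The azimine `C/[N:6]=[N+:5](\C)[N-:9]C(=O)OC` is an open chain of three nitrogens, with N5 in the middle, N9 at one end and N6 at the other. N9 carries the formal negative charge and a methoxycarbonyl group, N5 carries the formal positive charge and a methyl group, and N6 carries a methyl group. The alkene `[CH2:8]=[CH:3]OC(C)=O` is vinyl acetate: C3 bears one hydrogen and the acetoxy group, attached through its oxygen, and C8 is a methylene end. The drawing pairs the ends in one way: the methyl-bearing N6 goes to the methylene end C8, and N9, with its methoxycarbonyl group, goes to C3, the carbon with the acetoxy group. In the product `COC(=O)[N:9]1[C@@H:3](OC(C)=O)[CH2:8][N:6](C)[N:5]1C`, the atoms N9, N5, N6, C8 and C3 make up a five-membered ring, and N9 and N5 are drawn with formal charges of zero. C3 ends up with four different substituents, namely N9, C8, the acetoxy oxygen and one hydrogen, and it is drawn with a defined configuration. The zero of every barrier is the separated molecules; all barriers rest on electronic energies from B3LYP-D3(BJ)/def2-SVP; a solvent model enters by single points alone, on the geometries optimised in the gas phase. This step's barrier stands at 8.5 kcal/mol in a conductor-like polarizable continuum model of acetonitrile and at 7.5 kcal/mol in the SMD (solvation model based on density) continuum model of acetonitrile, a shift of -1.0 kcal/mol with the change of model. With 224 steps of this class counted, the same change of model shifts the barrier by -0.7 kcal/mol in the median, and by -1.2 kcal/mol to -0.3 kcal/mol in eight of ten; this step, itself counted, lies within that span. For a further step that belongs to this class, take 0.7 kcal/mol off the value in the conductor-like model of acetonitrile, and the result estimates that step's barrier in the SMD model of acetonitrile; the margin that goes with the estimate is 0.5 kcal/mol, the span's greatest distance from the median; the margin tells how well the one model's barrier can stand in for the other's, nothing on either model's accuracy; the margin of this class is larger than half of its median shift (0.5 kcal/mol against 0.7 kcal/mol): in eight of ten counted steps the barrier shifts the same way, by -1.2 kcal/mol at one end and -0.3 kcal/mol at the other. With this step's own numbers the rule reads 8.5 kcal/mol less 0.7 kcal/mol, or 7.8 kcal/mol; the calculation in the SMD model of acetonitrile gives 7.5 kcal/mol; the two lie 0.3 kcal/mol apart, inside the margin; with nothing taken off the gap would be 1.0 kcal/mol. On the same geometries the more reliable ωB97M-V/def2-TZVP puts this step's gas-phase barrier 7.4 kcal/mol higher than B3LYP-D3(BJ)/def2-SVP does.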